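Let us begin with what the forecaster had on the board: the structures, the list of changing bonds, the level and the medium, and no number from the calculation. So we draw the step as it was drawn then: `C=[CH:5][N:4](C)[CH:8]=[C:7](N)[NH2:2]>>[H]/[N:2]=[C:7](N)/[CH:8]=[N:4]\C.C=[CH2:5]`.

Let us read it slowly. N2 carries the hydrogen H2, and C7 also bears an amino group. N4 holds a methyl group, C8 and the vinyl carbon C5. Going along the labels, N2-H2 breaks, C5-H2 forms and N4-C5 breaks. C7-N2 rises to a double bond, N4-C8 rises to a double bond and C7-C8 drops to a single bond. The atoms H2, N2, C7, C8, N4 and C5 make up a ring of six at the transition state, and ethylene is what leaves.

How would somebody reason from this alone? The forecaster reasoned that such a transfer should be costly, since two sigma bonds break at once. The forecaster judged that the vinylic C5 would accept a hydrogen less willingly than an alkyl terminus. The forecaster thought that conjugation with the vinyl group would make N4-C5 harder to cleave. Against this, the forecaster argued, mistakenly, that the amino group on C7 should stabilise the forming double bond between C8 and N4; that group donates into the forming double bond between C7 and N2 instead. The forecaster also expected the extended conjugation of the product to help. From this balance the forecaster inferred one figure for the barrier. The hydrogen was expected to sit roughly midway at the saddle point, with N2-H2 stretched. N4-C5 was expected to be substantially extended. Making and breaking should run fairly synchronously, so the transition state should be central.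

Now we turn to the calculation, and we fix one convention first: barriers are counted from the minimum at the reactant end of the path; unless something else is named they are given in electronic energy, in the gas phase, at ωB97M-V/def2-TZVP//B3LYP-D3(BJ)/def2-SVP. How high is the climb? The calculation gives a 78.2 kcal/mol barrier in electronic energy above the minimum at the reactant end of the path at ωB97M-V/def2-TZVP//B3LYP-D3(BJ)/def2-SVP in the gas phase. The blind forecast of 40.0 kcal/mol for the barrier in electronic energy above the minimum at the reactant end of the path at ωB97M-V/def2-TZVP//B3LYP-D3(BJ)/def2-SVP in the gas phase came out 38.2 kcal/mol too low. Beside it on the board we note a 15.2 kcal/mol reaction energy in electronic energy between the minima at the two ends of the path at ωB97M-V/def2-TZVP//B3LYP-D3(BJ)/def2-SVP in the gas phase.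

Let us go to the saddle point itself, which has a single imaginary frequency of 1546i cm-1. Of the stretching of the three forming and breaking bonds in the imaginary mode, C5-H2 makes up 52%. Of the stretching of the three forming and breaking bonds in the imaginary mode, N2-H2 makes up 48%. Of the stretching of the three forming and breaking bonds in the imaginary mode, N4-C5 makes up 1%.

Next we take the bond that gives up the hydrogen, starting from N2-H2 measuring 1.02 Å at the reactant end of the path and arriving at N2-H2 measuring 1.27 Å at the transition state. The forecast of 1.30 Å for N2-H2 came out 0.03 Å too long, which counts as a hit. On the heavy-atom side of the ring we start from N4-C5 measuring 1.37 Å at the reactant end of the path and arrive at N4-C5 measuring 2.06 Å at the transition state. The forecast of 1.95 Å for N4-C5 came out 0.11 Å too short, which counts as a hit. At the receiving carbon the optimised structure has C5-H2 measuring 1.42 Å, and we set beside it C5-H2 measuring 1.09 Å at the product end of the path.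

How far has each bond come? For that question we define our terms: the bond orders are of Wiberg's kind, in the IAO basis and the charges are IAO charges, at B3LYP-D3(BJ)/def2-SVP. The three bonds of the ring that form or break show a bond order of 0.42 for C5-H2 at the transition state, a bond order of 0.49 for N2-H2 and a bond order of 0.40 for N4-C5. The bond order of N2-H2 at the transition state, 0.49, is larger than that of N4-C5, 0.40. Along the backbone we read a bond order of 1.42 for C7-N2 at the transition state, a bond order of 1.22 for C7-C8 and a bond order of 1.48 for N4-C8. The receiving carbon carries C5 with a charge of -0.02 e at the reactant end of the path, and then C5 with a charge of -0.26 e at the transition state.

As percentages, C5-H2 stands at 44% of its change in bond order. Likewise, N2-H2 stands at 45% of its change in bond order. N4-C5 stands at 66% of its change in bond order. At the transition state, N4-C5 is further along than C5-H2, and N2-H2 and C5-H2 are about equally far along at the transition state. On average the three forming and breaking bonds stand at 52% of their change in bond order at the transition state, and we write down a synchronicity of 0.86 at the transition state. The path has a single stage. Concerning the look of the transition state, the blind forecast that the transition state would be central holds: the saddle point is central.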